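Let us start with what stands on the board: `COC(OC)[C@H:8](C)[C:6](=O)[N:7]=[N+:1]=[N-:9]`. The carbonyl carbon C6 carries the azide chain through N7, with N1 and N9 beyond it. On its other side C6 is bonded to C8, a stereocentre that bears a methyl group, a hydrogen and the carbon with two methoxy groups. On the product side we have `COC(OC)[C@H:8](C)[N:7]=[C:6]=O` and `[N:1]#[N:9]`. Reading one side against the other, C8-C6 breaks, C8-N7 forms, and N7-N1 breaks. The carbon skeleton moves over from C6 to N7, and N1 leaves with N9 as dinitrogen.

What would one expect from the drawing alone? The forecaster pictured a single step in which dinitrogen would depart while C8 shifts over. The forecaster reasoned that a secondary carbon should migrate somewhat more readily than a primary one, because it could carry some positive character while bridging. It thought the nearby acetal oxygens would pull against that slightly, so that the net effect would stay small. The barrier was therefore expected in the usual range for alkyl acyl azides, trimmed a touch. For the reaction energy the forecaster argued that a weak nitrogen-nitrogen link would be traded for the triple bond of dinitrogen and a cumulated isocyanate, so a strongly negative value was expected.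

Now we need a convention before any energy goes on the board: energies are given in electronic energy at ωB97M-V/def2-TZVP//B3LYP-D3(BJ)/def2-SVP in the gas phase, unless something else is named, and a barrier is counted from the reactant at its lowest located minimum. For the climb to the saddle point the calculation gives a barrier of 26.8 kcal/mol in electronic energy above the reactant at its lowest located minimum at ωB97M-V/def2-TZVP//B3LYP-D3(BJ)/def2-SVP in the gas phase. On that climb, the blind forecast of 27.0 kcal/mol for the barrier in electronic energy above the reactant at its lowest located minimum at ωB97M-V/def2-TZVP//B3LYP-D3(BJ)/def2-SVP in the gas phase came out 0.2 kcal/mol too high, which counts as a hit. The blind forecast of -46.0 kcal/mol for the reaction energy in electronic energy between the separate, relaxed molecules of the two sides at ωB97M-V/def2-TZVP//B3LYP-D3(BJ)/def2-SVP in the gas phase came out 8.3 kcal/mol too high.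

That is one way to quote this saddle point, and we can walk through the others. With the vibrational ground state included, going from electronic energy to electronic energy with zero-point energy at B3LYP-D3(BJ)/def2-SVP in the gas phase lowers the barrier, counted from the reactant at its lowest located minimum, by 3.0 kcal/mol. One rung on, we find a barrier of 24.3 kcal/mol in enthalpy above the reactant at its lowest located minimum at ωB97M-V/def2-TZVP//B3LYP-D3(BJ)/def2-SVP in the gas phase. With the harmonic entropy added, the computed value is a barrier of 23.5 kcal/mol in free energy (harmonic, 1 atm) above the reactant at its lowest located minimum at ωB97M-V/def2-TZVP//B3LYP-D3(BJ)/def2-SVP in the gas phase. Next comes the treatment of low modes after Grimme. There each vibration's entropy is placed between that of a harmonic oscillator and that of a free rotor, the softer the vibration the closer to the rotor, while zero-point energy and enthalpy stay harmonic. Treated this way, the step has a barrier of 23.5 kcal/mol in free energy (low modes after Grimme, 1 atm) above the reactant at its lowest located minimum at ωB97M-V/def2-TZVP//B3LYP-D3(BJ)/def2-SVP in the gas phase. With the other standard state we get a barrier of 23.5 kcal/mol in free energy (low modes after Grimme, 1 M) above the reactant at its lowest located minimum at ωB97M-V/def2-TZVP//B3LYP-D3(BJ)/def2-SVP in the gas phase.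

Then the starting point of the count. Following the path back from the saddle point to the minimum where it ends, we obtain a barrier of 26.8 kcal/mol in electronic energy above the minimum at the reactant end of the path at ωB97M-V/def2-TZVP//B3LYP-D3(BJ)/def2-SVP in the gas phase.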